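`COc1cccc([C:6](=[O:8])[CH2:9][SiH3:7])c1`

Start with what hangs on the reacting atoms. C6 is a carbonyl carbon: it holds O8 by a double bond, and it carries a benzene ring with a methoxy group meta to C6. C9 is a methylene carbon lying between C6 and Si7, and Si7 bears three hydrogens. As drawn, the step is `COc1cccc([C:6](=[O:8])[CH2:9][SiH3:7])c1>>COc1cccc([C:6]([O:8][SiH3:7])=[CH2:9])c1`. As drawn, from left to right, this step is a 1,3-shift of a silyl group from carbon to oxygen. Si7-O8 forms and Si7-C9 breaks. C9-C6 gains double-bond character and C6-O8 drops to a single bond. The ring and its methoxy group are drawn alike on both sides.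

How high is the climb to the saddle point? And when somebody quotes that barrier to me, which of several figures do they mean? A word on bookkeeping comes first: unless the sentence names something else, read every energy as electronic energy at ωB97M-V/def2-TZVP on geometries from B3LYP-D3(BJ)/def2-SVP in the gas phase and every barrier as measured from the reactant at its lowest located minimum. On that footing the calculation gives a 27.5 kcal/mol barrier at ωB97M-V/def2-TZVP//B3LYP-D3(BJ)/def2-SVP in the gas phase, in electronic energy, above the reactant at its lowest located minimum.

That figure is the bare electronic energy, and the other kinds of energy go on from it one at a time. Zero-point energy is the vibrational energy that a molecule keeps even at absolute zero. With that term included, the step has a 26.8 kcal/mol barrier at ωB97M-V/def2-TZVP//B3LYP-D3(BJ)/def2-SVP in the gas phase, in electronic energy with zero-point energy, above the reactant at its lowest located minimum. Enthalpy comes next, with a 26.3 kcal/mol barrier at ωB97M-V/def2-TZVP//B3LYP-D3(BJ)/def2-SVP in the gas phase, in enthalpy, above the reactant at its lowest located minimum. For free energy the calculation has a 27.7 kcal/mol barrier at ωB97M-V/def2-TZVP//B3LYP-D3(BJ)/def2-SVP in the gas phase, in free energy (harmonic, 1 atm), above the reactant at its lowest located minimum. A different treatment of the low modes gives a 27.4 kcal/mol barrier at ωB97M-V/def2-TZVP//B3LYP-D3(BJ)/def2-SVP in the gas phase, in free energy (low modes after Grimme, 1 atm), above the reactant at its lowest located minimum. What happens when the standard state is switched? The harmonic route then has a 27.7 kcal/mol barrier at ωB97M-V/def2-TZVP//B3LYP-D3(BJ)/def2-SVP in the gas phase, in free energy (harmonic, 1 M), above the reactant at its lowest located minimum, and the route with the low modes after Grimme has a 27.4 kcal/mol barrier at ωB97M-V/def2-TZVP//B3LYP-D3(BJ)/def2-SVP in the gas phase, in free energy (low modes after Grimme, 1 M), above the reactant at its lowest located minimum.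

Now keep the geometries and swap the method. One set of structures, the saddle point and the minima on both sides as optimised at B3LYP-D3(BJ)/def2-SVP, gives a barrier in electronic energy above the reactant at its lowest located minimum in the gas phase of 31.3 kcal/mol at B3LYP-D3(BJ)/def2-SVP, 29.3 kcal/mol at B3LYP/6-31G(d), 30.3 kcal/mol at B3LYP-D3(BJ)/6-31G(d), 30.3 kcal/mol at ωB97X-D/def2-TZVP and 27.5 kcal/mol at ωB97M-V/def2-TZVP. Against the level that made the geometries, going from B3LYP-D3(BJ)/def2-SVP to B3LYP/6-31G(d)//B3LYP-D3(BJ)/def2-SVP, in electronic energy in the gas phase, lowers the barrier, counted from the reactant at its lowest located minimum, by 2.0 kcal/mol. Next, going from B3LYP-D3(BJ)/def2-SVP to B3LYP-D3(BJ)/6-31G(d)//B3LYP-D3(BJ)/def2-SVP, in electronic energy in the gas phase, moves the barrier, counted from the reactant at its lowest located minimum, by 1.0 kcal/mol: the two values count as about the same. Likewise, going from B3LYP-D3(BJ)/def2-SVP to ωB97X-D/def2-TZVP//B3LYP-D3(BJ)/def2-SVP, in electronic energy in the gas phase, moves the barrier, counted from the reactant at its lowest located minimum, by 1.0 kcal/mol: the two values count as about the same.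

Where does the step lead? In the product Si7 is bonded to O8, and C9 is a methylene end double-bonded to C6. The path ends with a -4.0 kcal/mol reaction energy at B3LYP-D3(BJ)/def2-SVP in the gas phase, in electronic energy, between the minima at the two ends of the path. The step closes with a -6.9 kcal/mol reaction energy at ωB97M-V/def2-TZVP//B3LYP-D3(BJ)/def2-SVP in the gas phase, in electronic energy, between the minima at the two ends of the path.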